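What does this step join to what, and what margin does its calculation leave for a further step of its class? The structures as drawn, `[CH:3]#[N+:1][NH-:9].CCOC(=O)[C:2]#[CH:8]>>CCOC(=O)[c:2]1[cH:3][n:1][nH:9][cH:8]1`, place an ethyl ester group on C2 of the alkyne, and its neighbour C8 is a terminal carbon with one hydrogen. In the other molecule, C3 and N9 each carry one hydrogen. The step drawn here, read from left to right, is a 1,3-dipolar cycloaddition of a nitrile imine to an alkyne.

The nitrile imine is an open chain of three heavy atoms: a triple bond joins C3 to N1, a single bond joins N1 to N9, N1 bears the formal positive charge and N9 the formal negative charge. The alkyne has its triple bond between C2 and C8. The product is one neutral molecule, a ring of five atoms in the sequence C2, C3, N1, N9, C8, with its two nitrogens adjacent and the ester group on a ring carbon. Two bonds are new on the product side: C3-C2 forms between the carbon end of the chain and the ester-bearing alkyne carbon, and N9-C8 forms between the nitrogen end and the terminal alkyne carbon. No atom leaves its partner. The ring as drawn has neither triple bond, and the formal charges on N1 and N9 are gone.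

Electronic energies in the gas phase are used throughout; reaction energies are differences between the separate, relaxed molecules of the two sides; only the level of the energy changes: the geometries are those of B3LYP-D3(BJ)/def2-SVP. For this step the calculation gives a reaction energy of -113.8 kcal/mol at B3LYP/def2-SVP and of -118.5 kcal/mol at B3LYP-D3(BJ)/def2-SVP; the shift is -4.7 kcal/mol. For this class (384 counted steps), the same change of level shifts the reaction energy by -7.7 kcal/mol in the median, by -9.7 kcal/mol to -5.3 kcal/mol in eight of ten; among those counted, this step lies over that span. On a further step of the class, the estimate of the reaction energy at B3LYP-D3(BJ)/def2-SVP is the value at B3LYP/def2-SVP less 7.7 kcal/mol, give or take 2.4 kcal/mol, that span's farthest reach from its median; it is the shift's spread that the margin measures: how near either level comes to the true value is another matter. Worked on this step, -113.8 kcal/mol less 7.7 kcal/mol makes -121.5 kcal/mol, where B3LYP-D3(BJ)/def2-SVP gives -118.5 kcal/mol; the difference, 3.0 kcal/mol, is outside the margin.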